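Two bonds have to break in `N#C[C:10]1=[C:9](C#N)[C@H:11]2[CH2:7][CH2:2][C@@H:1]1[CH:3]=[C:5]2C1CCC1>>N#C[c:10]1[c:9](C#N)[cH:11][c:5](C2CCC2)[cH:3][cH:1]1.[CH2:7]=[CH2:2]`: C11-C7 and C1-C2. Nothing new is drawn between atoms that start apart. I read the reactant link by link. C1 and C11 are the bridgeheads, and three bridges run between them. C7 and C2 make one bridge. C3 and C5, joined by a double bond, make the second. C9 and C10, also joined by a double bond, make the third. C9 and C10 each carry a cyano group. C5 carries the four-membered ring. Now I commit to the bookkeeping. The bridge of C7 and C2 leaves the molecule. Those two atoms stay joined, and C2-C7 rises to a double bond. That piece of the molecule is `C=C`. The six atoms left behind, C1, C3, C5, C11, C9 and C10, make up the ring of `N#Cc1ccc(C2CCC2)cc1C#N`.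

The step drawn here, read from left to right, is a retro-Diels-Alder loss of an alkene from a bicyclooctadiene to an arene.

That gives me my questions. How high is the climb to the saddle point? From which point do I count it? What becomes of the number at other levels on the same geometries? What does a change of medium do? And where does the step end?

I settle the terms now. What follows is electronic energy at ωB97M-V/def2-TZVP on geometries from B3LYP-D3(BJ)/def2-SVP in the gas phase wherever nothing else is named, with each barrier counted from the reactant at its lowest located minimum. On those terms, the step has a barrier of 37.1 kcal/mol in electronic energy above the reactant at its lowest located minimum at ωB97M-V/def2-TZVP//B3LYP-D3(BJ)/def2-SVP in the gas phase.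

Now the starting point. The reactant is one molecule. There is no pair of partners to separate. The path itself begins in a minimum at its reactant end. I take that minimum as a starting point of its own. The step has a barrier of 37.1 kcal/mol in electronic energy above the minimum at the reactant end of the path at ωB97M-V/def2-TZVP//B3LYP-D3(BJ)/def2-SVP in the gas phase.

Next comes the level. I keep the geometries and change the method alone. On the geometries optimised at B3LYP-D3(BJ)/def2-SVP, the saddle point's and those of the minima on both sides, the barrier in electronic energy above the reactant at its lowest located minimum in the gas phase comes to 31.2 kcal/mol at B3LYP-D3(BJ)/def2-SVP, 34.4 kcal/mol at M06-2X/6-311+G(d,p), 36.2 kcal/mol at M06-2X/6-31G(d), 37.6 kcal/mol at ωB97X-D/def2-TZVP and 37.1 kcal/mol at ωB97M-V/def2-TZVP.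

I hold each of these against the geometry's own level. Going from B3LYP-D3(BJ)/def2-SVP to M06-2X/6-311+G(d,p)//B3LYP-D3(BJ)/def2-SVP, in electronic energy in the gas phase, raises the barrier, counted from the reactant at its lowest located minimum, by 3.3 kcal/mol. I take the next one. Going from B3LYP-D3(BJ)/def2-SVP to M06-2X/6-31G(d)//B3LYP-D3(BJ)/def2-SVP, in electronic energy in the gas phase, raises the barrier, counted from the reactant at its lowest located minimum, by 5.0 kcal/mol. One remains. Going from B3LYP-D3(BJ)/def2-SVP to ωB97X-D/def2-TZVP//B3LYP-D3(BJ)/def2-SVP, in electronic energy in the gas phase, raises the barrier, counted from the reactant at its lowest located minimum, by 6.4 kcal/mol.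

The medium comes last among the settings. I have two continuum models and two solvents to go through. Going from the gas phase to a conductor-like polarizable continuum model of acetonitrile at B3LYP-D3(BJ)/def2-SVP, in electronic energy, lowers the barrier, counted from the reactant at its lowest located minimum, by 1.2 kcal/mol. I try the second model for that solvent. Going from the gas phase to the SMD (solvation model based on density) continuum model of acetonitrile at B3LYP-D3(BJ)/def2-SVP, in electronic energy, moves the barrier, counted from the reactant at its lowest located minimum, by 0.5 kcal/mol, which counts as about the same. I turn to the other solvent. Going from the gas phase to a conductor-like polarizable continuum model of toluene at B3LYP-D3(BJ)/def2-SVP, in electronic energy, moves the barrier, counted from the reactant at its lowest located minimum, by 0.6 kcal/mol, which counts as about the same. Its second model remains. Going from the gas phase to the SMD (solvation model based on density) continuum model of toluene at B3LYP-D3(BJ)/def2-SVP, in electronic energy, moves the barrier, counted from the reactant at its lowest located minimum, by 0.2 kcal/mol, which counts as about the same.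

That leaves the far end of the path. The step has a reaction energy of 0.0 kcal/mol in electronic energy between the minima at the two ends of the path at B3LYP-D3(BJ)/def2-SVP in the gas phase. The path shows a reaction energy of 3.5 kcal/mol in electronic energy between the minima at the two ends of the path at ωB97M-V/def2-TZVP//B3LYP-D3(BJ)/def2-SVP in the gas phase.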